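I start with what is drawn. The reactant is `C/N=[C:9](O)/[C:4](=[N:8]/N)[NH2:7]`. C9 carries a hydroxyl group and a methylimino group. It is bonded to C4. C4 carries the amino nitrogen N7 and is doubly bonded to N8. N8 in turn carries an amino group of its own. The product is `C/N=[C:9](\O)[N:8](N)[C-:4]=[NH2+:7]`. There C9 keeps its hydroxyl and its methylimino group but now sits on N8. C4 is left with two neighbours, N8 and N7, and is drawn with a negative formal charge beside a positive one on N7.

So I list the bonds. C9-N8 forms. C9-C4 breaks. The three atoms C9, C4 and N8 make up a three-membered ring at the transition state. C9 shifts from one ring partner to the other.

What would one expect from this alone? The forecaster reasoned that the step turns an ordinary closed-shell molecule into a carbon centre with only two neighbours. It reasoned that the transition state should therefore look like the product, that is, be late. The forecaster thought that N8 could accept C9 only poorly while its electrons were tied up in the double bond to C4, a mistaken premise, since N8 has an in-plane lone pair that is not part of that bond. From that premise it expected C9-C4 to change before C9-N8. The forecaster judged that the bridged arrangement would not be a resting place, so it expected a single stage with no intermediate. For the barrier it expected a price for cutting a carbon-carbon bond and for building the two-coordinate carbon, and it thought that the amino group on C4 would help only a little.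

Now I walk the path. I fix my conventions: the level is B3LYP-D3(BJ)/def2-SVP in the gas phase and the energies are given in electronic energy, unless something else is named; a barrier is counted from the minimum at the reactant end of the path. Also, by bond order is meant the Wiberg bond order in the IAO basis.

I go to the middle of the stretch and look at the two bonds to C9. The calculation finds that at 50% of the stretch of the path in which the bonds change the electronic energy at B3LYP-D3(BJ)/def2-SVP in the gas phase is 75.7 kcal/mol above the minimum at the reactant end of the path, with C9-N8 at 1.66 Å (bond order 0.56), C9-C4 at 1.68 Å (0.59).

Where is the top? The calculation gives a 76.0 kcal/mol barrier in electronic energy above the minimum at the reactant end of the path at B3LYP-D3(BJ)/def2-SVP in the gas phase. Beside it stands a 74.7 kcal/mol barrier in electronic energy above the minimum at the reactant end of the path at ωB97M-V/def2-TZVP//B3LYP-D3(BJ)/def2-SVP in the gas phase. On the height: the blind forecast of 56.0 kcal/mol for the barrier in electronic energy above the minimum at the reactant end of the path at B3LYP-D3(BJ)/def2-SVP in the gas phase came out 20.0 kcal/mol too low.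

Where on the stretch does that top sit? The calculation says that the transition state lies at 53% of the stretch of the path in which the bonds change. On the position: the blind forecast that the transition state would be late does not hold: judged by how far the bond changes have come, the transition state is central.

Next, the sequence of the two bonds. The calculation says that C9-N8 is half changed at 47% of the stretch of the path in which the bonds change. It also says that C9-C4 is half changed at 55% of that stretch. On the sequence: the blind forecast that C9-C4 would change before C9-N8 along the path has the numbers leaning against it: they put C9-N8 ahead, though not by enough on every measure for a firm call.

Now the product end. I look again at C9 and its two ring partners. The calculation finds that at 99% of the stretch of the path in which the bonds change the electronic energy at B3LYP-D3(BJ)/def2-SVP in the gas phase is 56.1 kcal/mol above the minimum at the reactant end of the path, with C9-N8 at 1.45 Å (bond order 0.94), C9-C4 at 2.17 Å (0.06).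

One question is left, the number of stages. On the shape of the path: the blind forecast that the path would run in one stage holds: the path runs in one stage.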